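Student: In `C/[N:4]=[C:2](/C)[C:6](=O)[O:7]C>>C[N:4]([O:7]C)[C:2](C)=[C:6]=O`, what has to move, and how does the methoxy group get from carbon to nitrogen?

Tutor: Start with the drawing of `C/[N:4]=[C:2](/C)[C:6](=O)[O:7]C`. N4 carries a methyl group and is doubly bonded to C2. C2 carries a methyl group of its own and is joined to the ester carbon C6. C6 bears the carbonyl oxygen and O7, and O7 holds the ester's methyl group. In `C[N:4]([O:7]C)[C:2](C)=[C:6]=O` the methoxy oxygen sits on nitrogen. So N4-O7 forms and O7-C6 breaks. N4-C2 drops to a single bond, and C2-C6 rises to a double bond. At the transition state the reacting atoms N4, C2, C6 and O7 make a ring of four atoms.

What would one say from the structures alone? The forecaster reasoned that a shift through so small a ring has poor orbital overlap, and it reasoned that the product with its weak nitrogen-oxygen bond is a poor trade for the conjugated imine ester, so that the barrier should be very high. It expected a forming bond kept long by the two short bonds that pin the ring. The forecaster judged that the breaking bond would have given up more of its bond order than the forming bond had won.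

Now the geometry. The optimised saddle point shows lengths of 2.07 Å for N4-O7 and 2.34 Å for O7-C6 at the transition state. For the forming bond, the forecast of 1.85 Å for N4-O7 is 0.22 Å shorter than the calculated value. The forecast of 1.95 Å for O7-C6 is 0.39 Å shorter than the calculated value.

How far has each bond come? A word on the measure: the bond orders are of Wiberg's kind, in the IAO basis and the charges are IAO charges, at B3LYP-D3(BJ)/def2-SVP. By that measure O7-C6 has made 81% of its change in bond order at the transition state, whereas N4-O7 has made 42% of its change in bond order. As for the sequence, along the path O7-C6 changes before N4-O7. On the question of which bond is further, the blind forecast that O7-C6 would be further along than N4-O7 at the transition state holds: O7-C6 is further along than N4-O7 at the transition state. Where does the oxygen's charge stand while it travels? The calculation finds -0.33 e on O7 at the reactant end of the path and -0.54 e on O7 at the transition state.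

Only now the energies, with their convention: unless something else is named, an energy here is an electronic energy at ωB97M-V/def2-TZVP on geometries from B3LYP-D3(BJ)/def2-SVP in the gas phase, and a barrier is counted from the minimum at the reactant end of the path. The step ends at a reaction energy of 60.5 kcal/mol in electronic energy between the minima at the two ends of the path at ωB97M-V/def2-TZVP//B3LYP-D3(BJ)/def2-SVP in the gas phase. The climb comes out as a 96.1 kcal/mol barrier in electronic energy above the minimum at the reactant end of the path at ωB97M-V/def2-TZVP//B3LYP-D3(BJ)/def2-SVP in the gas phase. Concerning that height, the blind forecast of 62.0 kcal/mol for the barrier in electronic energy above the minimum at the reactant end of the path at ωB97M-V/def2-TZVP//B3LYP-D3(BJ)/def2-SVP in the gas phase lies 34.1 kcal/mol under the calculated value.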